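`C[S@@:2]([CH2:3][CH:9]=[CH2:6])=[N:8]S(=O)(=O)c1ccc([N+](=O)[O-])cc1`

Sulfur S2 carries three things: a methyl group, the allyl chain through its methylene carbon C3, and a double bond, as drawn, to N8. N8 in turn bears a sulfonyl group, and that group ends in a benzene ring with a nitro group. Along the allyl chain, C3 is joined to C9, and C9 is joined by a double bond to the terminal carbon C6. The whole change is this: `C[S@@:2]([CH2:3][CH:9]=[CH2:6])=[N:8]S(=O)(=O)c1ccc([N+](=O)[O-])cc1>>C[S:2][N:8](S(=O)(=O)c1ccc([N+](=O)[O-])cc1)[CH2:6][CH:9]=[CH2:3]`.

Which bonds change? C6-N8 forms and C3-S2 breaks. C9-C3 rises to a double bond, and C6-C9 and S2-N8 each drop to a single bond. The step drawn here, read from left to right, is a [2,3] rearrangement of an allyl sulfilimine to an N-allyl sulfenamide.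

What might the structures lead one to expect? The forecaster pictured the sulfilimine as a polarized link between a positive sulfur and a negative nitrogen. It reasoned that the carbon-sulfur bond beside the positive sulfur would be weak. It reasoned that the carbon-nitrogen bond at the negative nitrogen would be strong. The forecaster thought that the sulfonyl group would lower the nucleophilicity of nitrogen and slightly raise the barrier. The forecaster expected a weak bond to be traded for a strong one. It thought the charge separation would be quenched. It expected a normal single bond between sulfur and nitrogen in the product, and it judged the step to run downhill.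

How high is the barrier? The setting, unless another is named: electronic energy, ωB97M-V/def2-TZVP//B3LYP-D3(BJ)/def2-SVP, the gas phase, with a barrier measured from the reactant at its lowest located minimum. Here the calculation gives a 23.5 kcal/mol barrier above the reactant at its lowest located minimum, in electronic energy at ωB97M-V/def2-TZVP//B3LYP-D3(BJ)/def2-SVP in the gas phase. The blind forecast of 20.0 kcal/mol for the barrier in electronic energy above the reactant at its lowest located minimum at ωB97M-V/def2-TZVP//B3LYP-D3(BJ)/def2-SVP in the gas phase lies 3.5 kcal/mol under the calculated value.

From where else can the count begin? The path itself starts at a minimum of its own, and the count from there gives an 18.5 kcal/mol barrier above the minimum at the reactant end of the path, in electronic energy at ωB97M-V/def2-TZVP//B3LYP-D3(BJ)/def2-SVP in the gas phase.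

What do other levels say about the same structures? Keeping the structures of the saddle point and of the minima on both sides as B3LYP-D3(BJ)/def2-SVP gave them, the barrier in electronic energy above the reactant at its lowest located minimum in the gas phase is 11.0 kcal/mol at B3LYP-D3(BJ)/def2-SVP, 12.0 kcal/mol at B3LYP-D3(BJ)/6-31G(d), 17.8 kcal/mol at M06-2X/6-311+G(d,p), 15.1 kcal/mol at PBE0-D3(BJ)/def2-SVP and 23.5 kcal/mol at ωB97M-V/def2-TZVP. The comparisons with the geometry's own level come one at a time. In electronic energy in the gas phase, the change from B3LYP-D3(BJ)/def2-SVP to B3LYP-D3(BJ)/6-31G(d)//B3LYP-D3(BJ)/def2-SVP moves the barrier, counted from the reactant at its lowest located minimum, by 1.0 kcal/mol: the two values count as about the same. Next, in electronic energy in the gas phase, the change from B3LYP-D3(BJ)/def2-SVP to M06-2X/6-311+G(d,p)//B3LYP-D3(BJ)/def2-SVP raises the barrier, counted from the reactant at its lowest located minimum, by 6.8 kcal/mol. Then, in electronic energy in the gas phase, the change from B3LYP-D3(BJ)/def2-SVP to PBE0-D3(BJ)/def2-SVP//B3LYP-D3(BJ)/def2-SVP raises the barrier, counted from the reactant at its lowest located minimum, by 4.1 kcal/mol.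

What does a surrounding continuum do to the barrier? The barrier, counted from the reactant at its lowest located minimum, rises by 4.3 kcal/mol on the way from the gas phase into a conductor-like polarizable continuum model of acetonitrile, at B3LYP-D3(BJ)/def2-SVP, in electronic energy, and the barrier, counted from the reactant at its lowest located minimum, rises by 3.6 kcal/mol on the way from the gas phase into the SMD (solvation model based on density) continuum model of acetonitrile, at B3LYP-D3(BJ)/def2-SVP, in electronic energy. In turn, the barrier, counted from the reactant at its lowest located minimum, rises by 2.3 kcal/mol on the way from the gas phase into a conductor-like polarizable continuum model of toluene, at B3LYP-D3(BJ)/def2-SVP, in electronic energy, and the barrier, counted from the reactant at its lowest located minimum, rises by 1.6 kcal/mol on the way from the gas phase into the SMD (solvation model based on density) continuum model of toluene, at B3LYP-D3(BJ)/def2-SVP, in electronic energy.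

Where does the step lead? The path closes on a reaction energy that comes to -29.0 kcal/mol between the minima at the two ends of the path, in electronic energy at B3LYP-D3(BJ)/def2-SVP in the gas phase. The step reaches a reaction energy that comes to -21.1 kcal/mol between the minima at the two ends of the path, in electronic energy at ωB97M-V/def2-TZVP//B3LYP-D3(BJ)/def2-SVP in the gas phase. The calculation finds a reaction energy that comes to -16.6 kcal/mol between the reactant and the product, each at its lowest located minimum, in electronic energy at ωB97M-V/def2-TZVP//B3LYP-D3(BJ)/def2-SVP in the gas phase. The blind forecast of -23.0 kcal/mol for the reaction energy in electronic energy between the reactant and the product, each at its lowest located minimum at ωB97M-V/def2-TZVP//B3LYP-D3(BJ)/def2-SVP in the gas phase lies 6.4 kcal/mol under the calculated value.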